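We start at the board with the 4-chlorophenyl member as drawn: `C/[N+:8]([O-:3])=[CH:9]/c1ccc(Cl)cc1.FC(F)[C:4]#[CH:2]>>C[N:8]1[O:3][C:4](C(F)F)=[CH:2][C@@H:9]1c1ccc(Cl)cc1`. On the nitrone, C9 carries the 4-chlorophenyl group and a hydrogen, N8 carries a methyl group, and O3 is the oxygen. On the alkyne, C4 carries the difluoromethyl group and C2 carries a hydrogen. We see two bonds form, C9-C2 and O3-C4, and a ring of five atoms closes. C9-N8 drops to a single bond, and C2-C4 drops from a triple to a double bond.

Now we draw the other member: `C=C/[CH:9]=[N+:8](/C)[O-:3].FC(F)[C:4]#[CH:2]>>C=C[C@@H:9]1[N:8](C)[O:3][C:4](C(F)F)=[CH:2]1`. The alkyne is untouched, and a vinyl group stands on C9 where the ring stood. The change therefore sits directly on an atom that gains a bond.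

What would the structures alone lead us to expect? The forecaster reasoned that the difluoromethyl group would pull electron density out of the triple bond. It thought the filled orbital of the nitrone should meet the empty orbital of the alkyne. The forecaster argued that a vinyl group would raise that filled orbital more effectively than a phenyl ring, since the ring would have to give up some of its own stabilization. The forecaster expected the chlorine to make its nitrone slightly less nucleophilic. The forecaster thought the vinyl group would be smaller and flatter, and that the approach of the alkyne to C9 would cost less. The forecaster concluded that the vinyl member should have the lower barrier. It reasoned that the gap should stay limited because both groups would conjugate with the dipole.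

Unless something else is named, an energy here is an electronic energy at ωB97M-V/def2-TZVP on geometries from B3LYP-D3(BJ)/def2-SVP in the gas phase and a barrier is counted from the separated molecules. On the ordering of the two members: the blind forecast that the vinyl member would have the lower barrier holds: the barrier in electronic energy above the separated molecules at ωB97M-V/def2-TZVP//B3LYP-D3(BJ)/def2-SVP in the gas phase for the 4-chlorophenyl member, 11.7 kcal/mol, is higher than that for the vinyl member, 10.6 kcal/mol. The blind forecast of 1.5 kcal/mol for the gap by which the vinyl member would lie below the other, both barriers taken in electronic energy above the separated molecules at ωB97M-V/def2-TZVP//B3LYP-D3(BJ)/def2-SVP in the gas phase, came out 0.4 kcal/mol too large, which counts as a hit.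

Written as one difference on the board, the barrier in electronic energy above the separated molecules at ωB97M-V/def2-TZVP//B3LYP-D3(BJ)/def2-SVP in the gas phase of the 4-chlorophenyl member lies 1.1 kcal/mol above that of the vinyl member.

Now we turn to the two saddle points. Bond orders are Wiberg bond orders in the IAO basis, at B3LYP-D3(BJ)/def2-SVP. Looking at where each one stands on its path, the transition state is early in both members. The varied group stands on C9. The bond to ask about next is C9-C2, and then O3-C4. Here we write up both bonds and the balance between them: the two members are about the same in the mean share of their change in bond order that the two forming bonds have made, the share of its change in bond order that C9-C2 has made, the share of its change in bond order that O3-C4 has made and the synchronicity, all at the transition state.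

What do we find at the far end of the step? There, the reaction energy in electronic energy between the separate, relaxed molecules of the two sides at ωB97M-V/def2-TZVP//B3LYP-D3(BJ)/def2-SVP in the gas phase for the vinyl member, -48.7 kcal/mol, and that for the 4-chlorophenyl member, -49.5 kcal/mol, are about the same.

We finish with the barriers on the geometries' own footing, where the barrier in electronic energy above the separated molecules at B3LYP-D3(BJ)/def2-SVP in the gas phase for the vinyl member, 7.1 kcal/mol, and that for the 4-chlorophenyl member, 7.8 kcal/mol, are about the same.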